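How far along its path does the saddle point of this step lie, and does the step go with others of its kind?

Let us begin at the reactant end of the path, before any bond has started to change, and take the structures one at a time. The whole change, with the reacting atoms labelled, is `[BH3-:4][NH3+:5].COC(OC)[C:1](C)=[O:9]>>[BH2:4][NH2:5].COC(OC)[C@H:1](C)[OH:9]`. The step drawn here, read from left to right, is a transfer of two hydrogens from an amine borane to a carbonyl group.

At this end of the path two molecules lie as partners. The amine borane is `[BH3-:4][NH3+:5]`. Boron B4 and nitrogen N5 are joined by a single bond; B4 carries a formal negative charge and three hydrogens, and N5 carries a formal positive charge and three hydrogens. Two of those hydrogens are the ones to watch: H4 on B4 and H5 on N5. The other four stay where they are.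

The second molecule is `COC(OC)[C:1](C)=[O:9]`, a ketone. Its carbonyl carbon C1 is double-bonded to O9. C1 also bears a methyl group and a carbon that holds two methoxy groups and one hydrogen. Neither C1 nor O9 bears a hydrogen here.

Now read across the arrow. Two bonds form: H5-O9 and H4-C1. Two bonds break: H5-N5 and B4-H4. So H5 passes from nitrogen to oxygen, and H4 passes from boron to carbon. The two hydrogens leave neighbouring atoms of the amine borane and arrive on neighbouring atoms of the ketone. C1-O9 drops to a single bond. The methyl group and the carbon with its two methoxy groups stay on C1.

On the right of the arrow stand two products. One is `[BH2:4][NH2:5]`: B4 and N5 are still joined, each now bears two hydrogens, and the formal charges are gone. The other is `COC(OC)[C@H:1](C)[OH:9]`, an alcohol. C1 now holds the former H4, the methyl group, the carbon with the two methoxy groups, and O9, and O9 holds the former H5. With four different groups, C1 is a stereocentre, drawn as one of its two mirror forms. All four of the bonds that form or break involve H5 or H4.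

A bond's progress is the share made of its change in Wiberg bond order from end to end of the path; the energies, electronic, in the gas phase, at B3LYP-D3(BJ)/def2-SVP, count from the complex of the two partners. This step's barrier is 12.1 kcal/mol and its reaction energy -16.8 kcal/mol. The saddle point in numbers: H5-O9 1.36 Å (bond order 0.30), H4-C1 1.38 Å (bond order 0.42), H5-N5 1.16 Å (bond order 0.59) and B4-H4 1.37 Å (bond order 0.50). The 97 steps of its class, computed alike, have a median of 38% for how far the four forming and breaking bonds have come at the saddle point, and eight of ten lie between 35% and 41%; here it is 41% on the mean: this step lies at the upper edge of that span, within a point of its end. Up to a reaction energy of -15.3 kcal/mol, their median, these steps make up the more downhill half, with saddle points at a median of 38%; the other half at 39%: within a point of each other: in this class the two halves do not part; this step is of the more downhill half. Beside two other classes computed alike, from the most downhill on, each with its median reaction energy and the median of how far the bonds have come at its saddle points: a Diels-Alder reaction, 3,848 steps: -34.9 kcal/mol, 35%; this step's class, 97 steps: -15.3 kcal/mol, 38%; a Nazarov cyclisation, 34 steps: -2.8 kcal/mol, 45%. Eight of ten or more of the steps of this step's class keep within 3 points of its median; allow for as much on a next step of the class.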